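Put yourself in the forecaster's seat and look at this, with nothing else on the board: `CN(C)C(=O)[C:4]1=[C:6](Cl)[C@@H:9]2CC[C@H:7]1[C:5]2=[O:2]>>CN(C)C(=O)[C:4]1=[CH:7]CC[CH:9]=[C:6]1Cl.[C-:5]#[O+:2]`. The forecaster reasoned that this ketone should be eager to lose its bridge.

What do you see when you read the drawing slowly? One carbon, C5, carries the oxygen O2 and bridges C7 and C9. C4 bears the dimethylamide group and is bonded to C7. C6 bears the chlorine and is bonded to C9, and C4 and C6 share a double bond. The product keeps a six-membered ring. What has to change? C9-C5 and C7-C5 break, and C5 leaves with O2 as carbon monoxide. C9-C6 and C4-C7 rise to double bonds, while C6-C4 drops to a single bond.

As drawn, from left to right, this step is a cheletropic loss of carbon monoxide from a cyclic ketone to a diene.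

What would push such a step along? The forecaster reasoned that making the triple bond of carbon monoxide would pay well. It expected the new diene to gain further from conjugation with the amide carbonyl on C4. It assumed that the bicyclic frame would already have the orbitals lined up. The forecaster concluded that the barrier would be low.

And the look of the transition state? The forecaster argued that a step with so much to gain should reach its transition state early.

What about the two breaking bonds, would they match? The forecaster reasoned that the two substituents would make them differ. It expected the chlorine-bearing C6 beside C9 to tolerate electron deficiency slightly better. So C9-C5 should be stretched a little beyond C7-C5 at the transition state.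

Now turn to the calculation, and begin with the two bonds that must go. How long are they at the start? The optimised reactant has C9-C5 measuring 1.56 Å at the reactant end of the path and C7-C5 measuring 1.55 Å. And at the saddle point? There the structure has C9-C5 measuring 2.20 Å at the transition state, and the forecast of 2.25 Å for C9-C5 was 0.05 Å too long, which counts as a hit. For the other bridge bond you read C7-C5 measuring 2.03 Å, and the forecast of 2.15 Å for C7-C5 was 0.12 Å too long, which counts as a hit.

How far have these two bonds travelled? The charges are IAO charges and the bond orders are of Wiberg's kind, in the IAO basis, at B3LYP-D3(BJ)/def2-SVP. On that count the saddle point has C9-C5 with a bond order of 0.34 at the transition state and C7-C5 with a bond order of 0.43. Put as a share of the whole journey, C9-C5 has covered 63% of the way to its product bond order, and C7-C5 has covered 53% of the way to its product bond order. The two breaking bonds have made 58% of their change in bond order on average. On the character of this saddle point, the blind forecast that the transition state would be early does not hold: this is a central transition state.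

What is happening elsewhere in the molecule at that moment? Around the ring you find C9-C6 with a bond order of 1.41 at the transition state, C4-C7 with a bond order of 1.33 and C6-C4 with a bond order of 1.33. The departing carbonyl has C5-O2 with a bond order of 2.27. And the departing carbon itself? The calculation places 0.40 e on C5 at the reactant end of the path and 0.20 e on C5 at the transition state. Along the path the bonds change in one stage.

That leaves the energy, so you need to know what is being counted. What follows is electronic energy at B3LYP-D3(BJ)/def2-TZVP on geometries from B3LYP-D3(BJ)/def2-SVP in the gas phase wherever nothing else is named, with each barrier counted from the reactant at its lowest located minimum. Comparing the two sides of the step, you get a 7.1 kcal/mol reaction energy in electronic energy between the separate, relaxed molecules of the two sides at B3LYP-D3(BJ)/def2-TZVP//B3LYP-D3(BJ)/def2-SVP in the gas phase. That is uphill, so in electronic energy at this level the forecaster's guess that the step had much to gain does not hold.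

Does a surrounding medium change the climb? Going from the gas phase to the SMD (solvation model based on density) continuum model of toluene at B3LYP-D3(BJ)/def2-SVP, in electronic energy, raises the barrier, counted from the reactant at its lowest located minimum, by 1.7 kcal/mol. Going from the gas phase to the SMD (solvation model based on density) continuum model of acetonitrile at B3LYP-D3(BJ)/def2-SVP, in electronic energy, raises the barrier, counted from the reactant at its lowest located minimum, by 1.8 kcal/mol. Going from the gas phase to a conductor-like polarizable continuum model of toluene at B3LYP-D3(BJ)/def2-SVP, in electronic energy, moves the barrier, counted from the reactant at its lowest located minimum, by 0.4 kcal/mol, which counts as about the same. Going from the gas phase to a conductor-like polarizable continuum model of acetonitrile at B3LYP-D3(BJ)/def2-SVP, in electronic energy, moves the barrier, counted from the reactant at its lowest located minimum, by 0.5 kcal/mol, which counts as about the same.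

And how high is the climb itself? With the saddle point and the minima on both sides kept as optimised at B3LYP-D3(BJ)/def2-SVP, the barrier in electronic energy above the reactant at its lowest located minimum in the gas phase comes to 34.7 kcal/mol at B3LYP-D3(BJ)/def2-SVP, 34.4 kcal/mol at B3LYP/6-31G(d), 41.5 kcal/mol at PBE0-D3(BJ)/def2-SVP, 40.3 kcal/mol at ωB97X-D/6-311+G(d,p) and 31.9 kcal/mol at B3LYP-D3(BJ)/def2-TZVP. The blind forecast of 15.0 kcal/mol for the barrier in electronic energy above the reactant at its lowest located minimum at B3LYP-D3(BJ)/def2-TZVP//B3LYP-D3(BJ)/def2-SVP in the gas phase was 16.9 kcal/mol too low.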